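Take the drawing and read off which groups sit at the reacting atoms: `CC(C)(c1cccc(Cl)c1)[C:2]#[CH:4].Cl[B:6](Cl)[Cl:1]>>CC(C)(c1cccc(Cl)c1)/[C:2](=[CH:4]/[B:6](Cl)Cl)[Cl:1]`. The step drawn here, read from left to right, is a haloboration of an alkyne, boron and the halogen adding to one side over four centres. What do you have on the left? One molecule is the terminal alkyne `[CH:4]#[C:2]C(C)(C)c1cccc(Cl)c1`. Its end carbon, C4, carries a single hydrogen. Its inner carbon, C2, is joined to a carbon that bears two methyl groups and a benzene ring, and that ring has a chlorine at the meta position. The other molecule is boron trichloride, `Cl[B:6](Cl)[Cl:1]`: B6 holds three chlorines, and one of them is labelled Cl1. And on the right? You find one molecule, `CC(C)(/[C:2]([Cl:1])=[CH:4]/[B:6](Cl)Cl)c1cccc(Cl)c1`. Which bonds are new there? C4-B6 forms, joining the end carbon to boron, and C2-Cl1 forms at the inner carbon. Which bond is gone? B6-Cl1 breaks: Cl1 passes from B6 to C2. What do you count at boron on the right? B6 has two chlorines and C4 as its three partners. Now look between the two carbons: C4-C2, a triple bond on the left, stands as a double bond on the right. How are the groups arranged across that double bond? As drawn, B6 and Cl1 stand cis to each other, and the hydrogen on C4 stands cis to the carbon with the two methyl groups.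

Each reaction energy is taken between the separate, relaxed molecules of the two sides; the geometries come from B3LYP-D3(BJ)/def2-SVP and stay the same at both levels; the energies are electronic, in the gas phase. At M06-2X/def2-TZVP this step's reaction energy is -18.0 kcal/mol; at ωB97M-V/def2-TZVP it is -19.4 kcal/mol; the shift is -1.4 kcal/mol. In this class, with 87 steps counted, the same change of level shifts the reaction energy by -1.3 kcal/mol in the median, by -1.8 kcal/mol to -0.6 kcal/mol in eight of ten; this step, one of those counted, lies inside that span. As to a further step of the class, the reaction energy at ωB97M-V/def2-TZVP is estimated as the one at M06-2X/def2-TZVP less 1.3 kcal/mol, allowing 0.7 kcal/mol, as far as that span reaches from the median; the margin is on the shift between the two levels alone, not on how accurate either level is; the margin, 0.7 kcal/mol, is more than half of the median's 1.3 kcal/mol: the rule tells which way the reaction energy shifts rather than by how much. For this step the rule yields -18.0 kcal/mol less 1.3 kcal/mol, that is -19.3 kcal/mol; at ωB97M-V/def2-TZVP the calculation gives -19.4 kcal/mol, 0.1 kcal/mol away, inside the margin; without the median shift the two values lie 1.4 kcal/mol apart.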